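Start at the reactant end of the path, with every bond still as drawn: `C[C@@H:5](CC#N)[C:8](=O)[CH:9]=[N+:3]=[N-:2]>>C[C@@H:5](CC#N)[CH:9]=[C:8]=O.[N:3]#[N:2]`. As drawn, from left to right, this step is a Wolff rearrangement.

As a synthetic chemist, I read the left side as I would any substrate on a page. It is an alpha-diazo ketone, an open chain with one stereocentre. Take it from the diazo end. N2 is the terminal nitrogen and carries a formal negative charge. N3 is the inner nitrogen and carries a formal positive charge, and it is double-bonded to both N2 and C9. C9 bears one hydrogen and is joined by a single bond to C8. C8 is the ketone carbon: it holds its oxygen by a double bond, and its remaining single bond goes to C5. C5 is the stereocentre, and it bears a hydrogen, a methyl group and a methylene that carries the cyano group. The diazo carbon therefore stands on one side of the carbonyl carbon and the branched carbon on the other. The cyano group is one carbon removed from C5.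

Now run the drawing across to the right side. One bond forms, the new carbon-carbon bond C5-C9. Two bonds break, C5-C8 and C9-N3. C5 leaves the ketone carbon and ends up on the former diazo carbon, bringing its hydrogen, its methyl group and its cyano-bearing methylene along. The nitrogen unit comes off C9 as a separate molecule of dinitrogen, in which N3-N2 rises to a triple bond. C8-C9 rises to a double bond.

The product chain now runs from C5 through C9 and C8 to the oxygen. C8 carries two double bonds, one to C9 and one to the oxygen, and that makes the product a ketene. C9 keeps its hydrogen and now has C5 as its carbon substituent beside C8. C5 remains a stereocentre: the labelled drawings write its groups in the same order with the same mark, with C9 in the place of C8. The bonds to watch along the path are C5-C9, C5-C8, C9-N3, C8-C9 and N3-N2.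

How far a bond has come means the share that it has made of its change in Wiberg bond order between the path's two ends; energies are electronic, at B3LYP-D3(BJ)/def2-SVP, in the gas phase, counted from the minimum at the reactant end of the path. 42.8 kcal/mol is the barrier, -23.7 kcal/mol the reaction energy. The saddle point has C5-C9 at 2.23 Å (bond order 0.18), C5-C8 at 1.61 Å (bond order 0.77) and C9-N3 at 2.20 Å (bond order 0.21). There the three forming and breaking bonds have come 40% of their way on the mean; in its class, 90 steps computed alike, the median is 40% and eight of ten lie between 39% and 41%: this step lies at that median. Of these steps the half with a reaction energy of -23.2 kcal/mol or under has its saddle points at a median of 40%, the other half at 40%: within a point of each other: in this class the two halves do not part; this step is of the more downhill half. Its class beside two others computed alike, in the order of their median reaction energies; each gives that median and the median of how far the bonds have come at the saddle points: 233 steps of the kind a 1,3-dipolar cycloaddition of a diazo compound to an alkyne: -44.0 kcal/mol, 27%; this step's own class, 90 steps: -23.2 kcal/mol, 40%; 158 steps of the kind a loss of carbon monoxide from a furan-2,3-dione to an alpha-oxoketene: +18.8 kcal/mol, 69%. Eight of ten or more of the steps of this step's class keep within one point of its median; allow for as much on a next step of the class. This step's barrier is better taken from ωB97M-V/def2-TZVP, which on the same geometries gives 33.0 kcal/mol. For steps of this kind ωB97M-V/def2-TZVP puts the reaction energy about 10 kcal/mol lower than B3LYP-D3(BJ)/def2-SVP does, which would make it about -34 kcal/mol for this step. At ωB97M-V/def2-TZVP the median reaction energy for this step's class would be about -33 kcal/mol in place of -23.2 kcal/mol.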